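`C/[N:7]=[N+:8](\C)[N-:4]c1cccc(Cl)c1.Cl[C:1]#[CH:6]>>C[N:7]1[N:8](C)[N:4](c2cccc(Cl)c2)[CH:6]=[C:1]1Cl`

`C/[N:7]=[N+:8](\C)[N-:4]C(=O)C(F)(F)F.Cl[C:1]#[CH:6]>>C[N:7]1[N:8](C)[N:4](C(=O)C(F)(F)F)[CH:6]=[C:1]1Cl`

The pair shown is made of two reactions of a single class: from left to right as drawn, a 1,3-dipolar cycloaddition of an azimine to an alkyne each time.

Both the 3-chlorophenyl member and the trifluoroacetyl member have on the left-hand side a chain of three nitrogen atoms, N7, N8 and N4, and chloroethyne, whose triple bond joins C1, which bears the chlorine, to C6, which bears the hydrogen. In the chain, N7 carries a methyl group and is double-bonded to N8; N8 carries a second methyl group and a formal positive charge; N4, at the other end, carries a formal negative charge. On the right-hand side of each reaction stands one neutral molecule with a five-membered ring of N7, N8, N4, C6 and C1. Two bonds form, the same in both reactions: N7-C1 and N4-C6. N7-N8 drops to a single bond, and C1-C6, a triple bond on the left-hand side, is a double bond on the right-hand side. No link between two atoms is gone; the two formal charges are. The one group that is changed sits on N4 on both sides: on the left-hand side at the negatively charged end of the chain, on the right-hand side on a ring atom bonded to N8 and C6. In the 3-chlorophenyl member, a carbon of the benzene ring is bonded to N4, and the chlorine of that group stands at the meta position of that ring. In the trifluoroacetyl member, the carbonyl carbon is bonded to N4, and the three fluorine atoms stand on the neighbouring carbon.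

Only the level changes; the reaction energies stay electronic and in the gas phase; which member has the lower, that is the more negative, reaction energy is said only for differences above 1.0 kcal/mol; right-hand side less left-hand side, taken between the separate, relaxed molecules of the two sides: that is either member's reaction energy; the same structures, those optimised at B3LYP-D3(BJ)/def2-SVP, are used at both levels.

The 3-chlorophenyl member's reaction energy at B3LYP-D3(BJ)/def2-SVP amounts to -61.2 kcal/mol, the trifluoroacetyl member's to -69.6 kcal/mol; the difference comes to 8.4 kcal/mol, and the lower value belongs to the trifluoroacetyl member.

The reaction energies at B3LYP-D3(BJ)/def2-TZVP are -53.6 kcal/mol (the 3-chlorophenyl member) and -59.1 kcal/mol (the trifluoroacetyl member); the trifluoroacetyl member's reaction energy is the lower of the two, by 5.5 kcal/mol.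

The difference, the trifluoroacetyl member's reaction energy less the 3-chlorophenyl member's, is what a formal exchange would cost or give: the trifluoroacetyl member's reaction forwards together with the 3-chlorophenyl member's backwards.

Between B3LYP-D3(BJ)/def2-SVP and B3LYP-D3(BJ)/def2-TZVP the shifts in reaction energy are +7.6 kcal/mol for the 3-chlorophenyl member, +10.5 kcal/mol for the trifluoroacetyl member; the difference was -8.4 kcal/mol and becomes -5.5 kcal/mol: a change of 2.9 kcal/mol.

In this class, where 570 pairs of 377 reactions are counted, the median sizes are 9.5 kcal/mol for the shift of a reaction energy and 1.1 kcal/mol for the change of a difference; in eight pairs out of ten the change stays at 1.8 kcal/mol or less; a lower member is named at B3LYP-D3(BJ)/def2-SVP in 447 pairs; at B3LYP-D3(BJ)/def2-TZVP that member stays lower in 411, gives way in none, and the call is too close in 36; that count includes this pair.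

If the pair is a new one of this class, take the difference at B3LYP-D3(BJ)/def2-TZVP to be its value at B3LYP-D3(BJ)/def2-SVP: within 1.8 kcal/mol of that value eight times out of ten; in 411 of the 447 ranked pairs the lower member stays the same; for a single reaction energy the median shift is 9.5 kcal/mol, two times the difference's 1.1 kcal/mol or more; the counts compare one setting with the other and give no verdict on either level.

The rule, applied to this pair, misses by 2.9 kcal/mol, outside the 1.8 kcal/mol allowed; at B3LYP-D3(BJ)/def2-SVP as at B3LYP-D3(BJ)/def2-TZVP, the lower reaction energy belongs to the trifluoroacetyl member.

How often such an estimate holds was counted on some computed cases of the class; for further cases it may hold less often.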